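What barrier and what transition state belong to the step `C[Si](C)(C)O[C:8]1=[CH:7][CH2:4]C[CH2:1]1>>C[Si](C)(C)O[C:8]1=[CH:1]C[CH:4]=[CH:7]1.[H][H]`?

The forecaster pictured the two leaving hydrogens meeting each other while both carbon-hydrogen bonds stretch. The step drawn here, read from left to right, is a loss of dihydrogen from a five-membered ring (a 1,4-elimination across the ring).

The drawn reactant is a five-membered ring with a trimethylsilyloxy group on one carbon of its double bond. That group stands on C8, and C8 is double-bonded to C7. H1 sits on C1, which is joined to C8, and H4 sits on C4, which is joined to C7. From left to right H4-H1 forms, while H4-C4 and C1-H1 break. C4-C7 and C8-C1 rise to double bonds, and C7-C8 drops to a single bond. The drawn ring on the right therefore carries two double bonds, and the silyloxy group stays on C8.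

The forecaster judged the step strongly uphill. It reasoned that two strong carbon-hydrogen bonds are traded for one bond between the hydrogens and one additional carbon-carbon pi bond. It argued that the new diene should repay this with only modest conjugation. The forecaster expected a slow step because the two hydrogens would have to approach each other across a long distance. Both carbon-hydrogen bonds would be heavily stretched during that approach. The forecaster reasoned that the silyloxy group on C8 should lower the barrier somewhat by donating into the pi system; it argued that the basic picture should stay the same. The forecaster concluded with a definite number for the barrier.

The forecaster then turned to geometry. The forecaster expected H4-C4 to be long at the transition state, and it expected H4-H1 to be almost complete, close to its length in free dihydrogen. Because the step should be uphill, the forecaster expected a transition state resembling the products, and it concluded that the transition state should be late.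

What does the calculation give? For the energies, what follows is electronic energy at ωB97M-V/def2-TZVP on geometries from B3LYP-D3(BJ)/def2-SVP in the gas phase wherever nothing else is named, with each barrier counted from the reactant at its lowest located minimum. Between the two sides of the step stands a reaction energy in electronic energy between the separate, relaxed molecules of the two sides at ωB97M-V/def2-TZVP//B3LYP-D3(BJ)/def2-SVP in the gas phase that comes to 33.1 kcal/mol. To get across, the molecule has to pass a barrier of 66.0 kcal/mol in electronic energy above the reactant at its lowest located minimum at ωB97M-V/def2-TZVP//B3LYP-D3(BJ)/def2-SVP in the gas phase. The blind forecast of 62.0 kcal/mol for the barrier in electronic energy above the reactant at its lowest located minimum at ωB97M-V/def2-TZVP//B3LYP-D3(BJ)/def2-SVP in the gas phase was 4.0 kcal/mol too low.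

The geometry comes next, beginning with the bond between the hydrogens. Its reference is H4-H1 measuring 0.76 Å at the product end of the path. Along the way the optimised structure has H4-H1 measuring 1.00 Å at the transition state, and the forecast of 0.98 Å for H4-H1 was 0.02 Å too short, which counts as a hit.

The bonds to carbon begin with H4-C4 measuring 1.11 Å at the reactant end of the path and C1-H1 measuring 1.11 Å. For the first of these the calculation then has H4-C4 measuring 1.58 Å at the transition state, and the forecast of 1.50 Å for H4-C4 was 0.08 Å too short, which counts as a hit. Its counterpart on the far side of the ring comes with C1-H1 measuring 1.56 Å. H4-C4 at the transition state, 1.58 Å, and C1-H1, 1.56 Å, are about the same.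

Lengths alone leave open how much bonding remains, and that calls for a second measure: the bond orders are of Wiberg's kind, in the IAO basis and the charges are IAO charges, at B3LYP-D3(BJ)/def2-SVP. The hydrogen pair shows a bond order of 0.48 for H4-H1 at the transition state. The two bonds to carbon have a bond order of 0.40 for H4-C4 and a bond order of 0.40 for C1-H1. The bond order of H4-C4 at the transition state, 0.40, and that of C1-H1, 0.40, are about the same. Around the ring the three carbon-carbon bonds show a bond order of 1.40 for C4-C7 at the transition state, a bond order of 1.32 for C8-C1 and a bond order of 1.40 for C7-C8.

Charges come next, atom by atom. H4 has 0.12 e on H4 at the reactant end of the path and then -0.02 e on H4 at the transition state. H1 has 0.12 e on H1 at the reactant end of the path and then 0.02 e on H1 at the transition state. On the ring, C4 has -0.23 e on C4 at the reactant end of the path and then -0.15 e on C4 at the transition state. Its counterpart C1 has -0.26 e on C1 at the reactant end of the path and then -0.23 e on C1 at the transition state.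

How do the bonds move along the path? Along the path the bonds change in one stage. Along the path H4-C4 and C1-H1 change together. Along the path C1-H1 and H4-H1 change together.

How far has each bond come? H4-C4 has covered 58% of the way to its product bond order at the transition state, and C1-H1 has covered 57% of the way to its product bond order. At the transition state, H4-C4 and C1-H1 are about equally far along. H4-H1 has covered 48% of the way to its product bond order at the transition state. The three forming and breaking bonds have made 54% of their change in bond order on average. The blind forecast that the transition state would be late does not hold: this is a central transition state.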